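`C[C@H:6]1[CH:8]=[C:7](C2OCCO2)[CH2:4][S:3]1(=O)=O>>C/[CH:6]=[CH:8]/[C:7](C1OCCO1)=[CH2:4].O=[S:3]=O`

`C[Si](C)(C)O[C:7]1=[CH:8][C@@H:6](C)[S:3](=O)(=O)[CH2:4]1>>C[Si](C)(C)O[C:7](/[CH:8]=[CH:6]/C)=[CH2:4].O=[S:3]=O`

The two reactions shown share their class: either one, taken from left to right as drawn, is a cheletropic loss of sulfur dioxide from a 3-sulfolene to a diene.

The 1,3-dioxolan-2-yl member and the trimethylsiloxy member differ in one group, the substituent on C7. The 1,3-dioxolan-2-yl member carries there a five-membered ring with two oxygens, attached through the carbon between those oxygens; the trimethylsiloxy member carries an oxygen bonded to a silicon with three methyl groups. On the left-hand side of each reaction stands one molecule, a five-membered ring of four carbons and one sulfur, the sulfur bearing two oxygens. On the right-hand side stand two molecules: an open-chain diene that carries the group, and sulfur dioxide. The same bonds change in both reactions. C6-S3 and C4-S3 are lost, and S3 with its two oxygens makes up the sulfur dioxide. C6-C8 rises to a double bond, C7-C4 rises to a double bond, and C8-C7 drops to a single bond. The group stands on C7 on both sides of each reaction, and C7 is itself an atom whose bonds change, as the shared end of C8-C7 and C7-C4. On the left-hand side, C4 stands between C7 and S3.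

One definition serves both members: right-hand side less left-hand side, taken between the separate, relaxed molecules of the two sides; structures are not part of the comparison: reactants and products are those optimised at B3LYP-D3(BJ)/def2-SVP for both levels; reaction energies are ranked with their signs, the more negative being the lower, and not ranked at 1.0 kcal/mol or less apart; the four reaction energies are electronic energies, computed for the gas phase. The 1,3-dioxolan-2-yl member has a reaction energy of 17.8 kcal/mol at M06-2X/def2-TZVP, the trimethylsiloxy member one of 15.7 kcal/mol; the two differ by 2.1 kcal/mol, with the trimethylsiloxy member the lower. At ωB97M-V/def2-TZVP, 18.8 kcal/mol is computed as the reaction energy of the 1,3-dioxolan-2-yl member, 16.6 kcal/mol as that of the trimethylsiloxy member; the two differ by 2.2 kcal/mol, with the trimethylsiloxy member the lower. On paper, the trimethylsiloxy member's reaction forwards and the 1,3-dioxolan-2-yl member's backwards add up to an exchange, whose energy is the trimethylsiloxy member's reaction energy less the 1,3-dioxolan-2-yl member's. From M06-2X/def2-TZVP to ωB97M-V/def2-TZVP, +1.0 kcal/mol is the shift of the 1,3-dioxolan-2-yl member's reaction energy and +0.9 kcal/mol that of the trimethylsiloxy member's; with its sign, the difference is -2.1 kcal/mol before and -2.2 kcal/mol after the change, 0.1 kcal/mol apart. For 438 counted pairs from 294 reactions of the class, the median sizes are 0.9 kcal/mol for the shift of a reaction energy and 0.2 kcal/mol for the change of a difference; in eight pairs out of ten the change stays at 0.5 kcal/mol or less; for the 333 pairs that can be ranked at M06-2X/def2-TZVP, the ranking at ωB97M-V/def2-TZVP is the same in 314, reversed in none and too close to call in 19; this pair is one of the pairs counted for the class. On a further pair from this class, the difference at M06-2X/def2-TZVP is kept as the estimate at ωB97M-V/def2-TZVP, with 0.5 kcal/mol either way covering eight cases out of ten; the lower member stays the lower in 314 of 333 pairs that can be ranked; single reaction energies are shifted at least twice as much, 0.9 kcal/mol against 0.2 kcal/mol in the median; whether either level is right in itself, these counts do not say. Held against that rule, this pair's difference changes by 0.1 kcal/mol, within the rule's 0.5 kcal/mol; and the trimethylsiloxy member keeps the lower reaction energy from M06-2X/def2-TZVP to ωB97M-V/def2-TZVP.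

How often such an estimate holds was counted on some computed cases of the class; for further cases it may hold less often.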